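What separates the endo path from the exo path when this dipole adds to this alkene, and how far apart do the two paths end up?

Let us start with what the two paths share. Both begin from the same two molecules, the dipole `C[N+:4](=[CH2:6])[CH2-:1]` and the alkene `C[C:5](C)=[CH:3]C1CC1`. Take the atoms of the dipole in turn: C6 and C1 are its two methylene ends, and between them stands N4, which carries a methyl group and the positive formal charge, while C1 carries the negative one. In the alkene, C5 bears two methyl groups, and C3 bears the cyclopropyl group and one hydrogen.

Both paths join these atoms in the same way: `C[N+:4](=[CH2:6])[CH2-:1].C[C:5](C)=[CH:3]C1CC1>>C[N:4]1[CH2:6][C:5](C)(C)[C@@H:3](C2CC2)[CH2:1]1`. Two bonds form, C6-C5 and C1-C3, and a ring of five atoms closes, with N4 as one of its members, giving `C[N:4]1[CH2:1][C@H:3](C2CC2)[C:5](C)(C)[CH2:6]1`. C6-N4 drops to a single bond, C5-C3 drops to a single bond as well, and the formal charges are gone. The fork, then, lies in the name: one path goes by endo and the other by exo, and each reaches its own transition state, where the reacting atoms form a ring of five atoms.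

That leaves some questions open. What are the lengths of the two new bonds at each transition state? How high is each barrier? And can the calculation tell the two paths apart?

Take the endo path. Its optimised structure has lengths of 2.47 Å for C6-C5 and 2.47 Å for C1-C3 at the endo transition state. We need one convention before we talk about the progress of these bonds: by bond order is meant the Wiberg bond order in the IAO basis, by charge the IAO charge, at B3LYP-D3(BJ)/def2-SVP. Which of the two new bonds has come further on this path? C1-C3 and C6-C5 are about equally far along at the endo transition state.

Now the exo path, with the same two bonds in view. Here the calculation finds lengths of 2.44 Å for C6-C5 and 2.51 Å for C1-C3 at the exo transition state. As for their progress, at the exo transition state, C6-C5 and C1-C3 are about equally far along. Where do these transition states stand on their paths, nearer the reactants or nearer the product? The transition state is early in both paths.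

With the geometries in hand, we can turn to energies. The setting, unless another is named: electronic energy, ωB97M-V/def2-TZVP//B3LYP-D3(BJ)/def2-SVP, the gas phase, with a barrier measured from the separated molecules. How high is each barrier? In the calculation, the barrier in electronic energy above the separated molecules at ωB97M-V/def2-TZVP//B3LYP-D3(BJ)/def2-SVP in the gas phase on the exo path, 3.4 kcal/mol, and that on the endo path, 4.1 kcal/mol, are about the same. Written as a gap, the barrier in electronic energy above the separated molecules at ωB97M-V/def2-TZVP//B3LYP-D3(BJ)/def2-SVP in the gas phase of the endo path and that of the exo path lie 0.7 kcal/mol apart, which counts as about the same. Can a verdict be given between the two? The exo path and the endo path lie too close to name a winner.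

What can still be compared at the two transition states? One bond is worth a look: C1-C3 at the endo transition state, 2.47 Å, is shorter than that bond at the exo transition state, 2.51 Å. For the other distance and for the charges on the four carbon atoms that react, the two paths are about the same in the C6-C5 distance, the charge on C6, the charge on C1, the charge on C5 and the charge on C3, all at the transition state.

What about the overall reaction on each path? Computed from start to finish, the reaction energy in electronic energy between the separate, relaxed molecules of the two sides at ωB97M-V/def2-TZVP//B3LYP-D3(BJ)/def2-SVP in the gas phase on the exo path, -71.5 kcal/mol, and that on the endo path, -71.5 kcal/mol, are about the same. A second pair of barriers comes from the method behind the geometries: the barrier in electronic energy above the separated molecules at B3LYP-D3(BJ)/def2-SVP in the gas phase on the exo path, 0.2 kcal/mol, and that on the endo path, 0.7 kcal/mol, are about the same.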